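How high is the barrier for carrying one ring of this biaryl past the other? Start with the drawing: `C[c:11]1nc([c:8]([c:12](-[c:6]2[c:10]([F:1])cc(Br)c[c:4]2[F:9])[c:2]1[C:7]([O:3]C)=O)[C:5]#N)OC`. Both energies and geometries were taken from OrbMol v2, which is a neural network potential. The moving part is the bond C12-C6, which joins a pyridine ring to a benzene ring. The benzene ring carries a bromine on the carbon opposite C6, and the pyridine carries a methoxy group and, on C11, a methyl group, each on a carbon bonded to the ring nitrogen. Every bond stays as drawn, and start and end look alike on paper. What happens here is the passage of two linked aromatic rings through a common plane. The groups that matter are the ones flanking the axis. Of the four atoms beside the axis, C4 bears a fluorine, C10 bears a fluorine, C2 bears an acyl carbon and C8 bears a cyano group. The acyl carbon C7 belongs to a methyl ester, and C5 is the carbon of the nitrile. In the flat form C2 lines up with C10, and C8 with C4. That leaves a list of questions for the pass. How flat do the rings get at the top? Which edge gets the tightest contact, the ester edge or the nitrile edge? Does the ester have to move out of the way? Do the angles at C12 open up, and does the axis stretch? Do start and end come out level? The potential was fitted to ωB97M-V with def2-TZVPD. Now the shape at the three points. The angle between the two ring planes is about 65° before the turn, 3° at the saddle and about 60° after the turn. The torsion C2-C12-C6-C4 is -176° in the transition state. At the saddle point, where C2 meets C10, C7···F1 is down to 2.32 Å. On the edge where C8 faces C4, the closest contact at the transition state is C5···F9 at 2.38 Å. C7-C2 turns as well on the way. Before the turn the angle C8-C12-C6 is 118°, at the saddle point 123°, after the turn 119°. C12-C6 passes from 1.48 Å through 1.50 Å in the transition structure to 1.48 Å. On to the energies. The measure is gas-phase electronic energy, from the first minimum. The path goes over a saddle point 30.1 kcal/mol above the start. The path was followed from one starting conformer. End minus start is 0.4 kcal/mol, too little to call one the lower. One ring is symmetric about the axis in the drawing, so a turn in the opposite sense brings equivalent atoms together; it was not computed.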